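`FC(F)(F)[c:1]1[n:7][n:3][n:8](C2CC2)[n:5]1`

The starting material is a five-membered ring. A trifluoromethyl group sits on C1 and a cyclopropyl group sits on N8. C1 is bonded to N7 and N5, N8 is bonded to N3 and N5, and N3 and N7 are joined to each other. The reaction as drawn is `FC(F)(F)[c:1]1[n:7][n:3][n:8](C2CC2)[n:5]1>>FC(F)(F)[C:1]#[N+:5][N-:8]C1CC1.[N:7]#[N:3]`.

As drawn, from left to right, this step is a loss of dinitrogen from a 2,5-disubstituted tetrazole to a nitrile imine.

Two bonds break, C1-N7 and N8-N3. N3 and N7 leave as dinitrogen, and C1, N5 and N8 remain in the nitrile imine.

From the structures one would expect no intermediate, with both bonds lengthening through one transition state in one stage. The forecaster reasoned that N8-N3 should let go first, because a nitrogen-nitrogen single bond in a ring with many lone pairs would be weak. The forecaster thought that C1-N7 would be the stronger bond, and that the pull of the trifluoromethyl group on C1 would delay its cleavage. The cyclopropyl group on N8 was mistakenly thought to help N8-N3 go by donating into the developing negative nitrogen; such donation would in fact destabilise a negative charge. The forecaster argued that the system would recover stabilisation only once dinitrogen was nearly free, and that the trifluoromethyl group would lower the barrier. The forecaster reasoned that the energy gained from dinitrogen would be offset by the costly nitrile imine, so the transition state should sit central on the path.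

Now the path itself. Barriers are counted from the minimum at the reactant end of the path; unless something else is named they are given in electronic energy, in the gas phase, at B3LYP-D3(BJ)/def2-SVP. Here by bond order is meant the Wiberg bond order in the IAO basis.

The bonds to watch are C1-N7 and N8-N3, and at 49% of the stretch of the path in which the bonds change the electronic energy at B3LYP-D3(BJ)/def2-SVP in the gas phase is 36.0 kcal/mol above the minimum at the reactant end of the path, with C1-N7 at 1.41 Å (bond order 1.09), N8-N3 at 2.20 Å (0.41).

Do C1-N7 and N8-N3 change together or one after the other? The blind forecast that N8-N3 would change before C1-N7 along the path holds: along the path C1-N7 lags behind N8-N3. In numbers, N8-N3 reaches half of its change at 27% of the stretch of the path in which the bonds change, and C1-N7 reaches half of its change at 62% of that stretch.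

Where does the transition state lie? The transition state lies at 67% of that stretch. The blind forecast that the transition state would be central does not hold: judged by how far the bond changes have come, the transition state is late.

The calculation gives the step a barrier in electronic energy above the minimum at the reactant end of the path at B3LYP-D3(BJ)/def2-SVP in the gas phase that comes to 43.9 kcal/mol. Beside it stands a barrier in electronic energy above the minimum at the reactant end of the path at ωB97M-V/def2-TZVP//B3LYP-D3(BJ)/def2-SVP in the gas phase that comes to 51.6 kcal/mol. On the height of the climb, the blind forecast of 38.0 kcal/mol for the barrier in electronic energy above the minimum at the reactant end of the path at B3LYP-D3(BJ)/def2-SVP in the gas phase was 5.9 kcal/mol too low.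

As for the shape of the path, the blind forecast that the path would run in one stage does not hold: the path runs in two stages through a single transition state, with no minimum between them.

Look at C1-N7 and N8-N3 once again, and at 76% of the stretch of the path in which the bonds change the electronic energy at B3LYP-D3(BJ)/def2-SVP in the gas phase is 41.8 kcal/mol above the minimum at the reactant end of the path, with C1-N7 at 1.97 Å (bond order 0.31), N8-N3 at 2.37 Å (0.16).

The point at 76% of that stretch is not the path's end: its energy stands 19.2 kcal/mol above the minimum at the product end of the path. The step carries a reaction energy in electronic energy between the minima at the two ends of the path at B3LYP-D3(BJ)/def2-SVP in the gas phase that comes to 22.6 kcal/mol.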